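`C[N+:6](=[CH2:2])[N-:9]C(=O)C(F)(F)F.CO[C:3]#[CH:1]>>CO[C:3]1=[CH:1][N:9](C(=O)C(F)(F)F)[N:6](C)[CH2:2]1`

`C[N+:6](=[CH2:2])[N-:9]C(=O)C(F)(F)F.FC(F)(F)[C:3]#[CH:1]>>C[N:6]1[CH2:2][C:3](C(F)(F)F)=[CH:1][N:9]1C(=O)C(F)(F)F`

Taken from left to right as drawn, each of the two reactions is a 1,3-dipolar cycloaddition of an azomethine imine to an alkyne.

Both the methoxy member and the trifluoromethyl member start from one and the same azomethine imine. It is an open chain: N6 carries a methyl group, a positive charge and a double bond to the methylene carbon C2, and N6 is joined to N9, which carries a negative charge and the trifluoroacetyl group. The other molecule on the left-hand side is a terminal alkyne, with a hydrogen on C1 and a triple bond from C1 to C3. On the right-hand side, each member has one neutral molecule with a five-membered ring, made up of C2, C3, C1, N9 and N6. Reading across, two new bonds appear: C2-C3 forms, and N9-C1 forms. C2-N6 drops to a single bond, and C3-C1 drops to a double bond, which lies in the ring. Both formal charges are gone. The one group that changes sits on C3. In the methoxy member it is a methoxy group, tied to C3 through its oxygen; in the trifluoromethyl member it is a trifluoromethyl group, tied to C3 through its carbon. On the left-hand side C3 is an alkyne carbon, and on the right-hand side it is a ring carbon bonded to C2 and C1. On both sides the group stands directly on this atom, one whose bonds change.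

A difference of 1.0 kcal/mol or less is too close to call; above that, the lower reaction energy is the more negative or less positive one; right-hand side less left-hand side, taken between the separate, relaxed molecules of the two sides: that is either member's reaction energy; what is compared throughout is the electronic reaction energy in the gas phase; the four numbers rest on the structures optimised at B3LYP-D3(BJ)/def2-SVP.

Taken at B3LYP-D3(BJ)/def2-SVP, the reaction energy is -69.2 kcal/mol in the methoxy member's case and -68.3 kcal/mol in the trifluoromethyl member's; neither is named as the lower, since 0.9 kcal/mol is too close to call.

The methoxy member's reaction energy at ωB97M-V/def2-TZVP amounts to -67.8 kcal/mol, the trifluoromethyl member's to -65.8 kcal/mol: the methoxy member is lower in reaction energy by 2.0 kcal/mol.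

The difference, the trifluoromethyl member's reaction energy less the methoxy member's, is what a formal exchange would cost or give: the trifluoromethyl member's reaction forwards together with the methoxy member's backwards.

The methoxy member's reaction energy shifts by +1.4 kcal/mol between B3LYP-D3(BJ)/def2-SVP and ωB97M-V/def2-TZVP; the trifluoromethyl member's shifts by +2.5 kcal/mol: the difference goes from +0.9 kcal/mol to +2.0 kcal/mol, a change of 1.1 kcal/mol.

From 257 reactions of this class 263 pairs were formed and counted: 0.5 kcal/mol is the median size of a difference's change, 1.8 kcal/mol that of a reaction energy's shift; in eight pairs out of ten the change is 0.9 kcal/mol or less; for the 197 pairs that can be ranked at B3LYP-D3(BJ)/def2-SVP, the ranking at ωB97M-V/def2-TZVP is the same in 190, reversed in none and too close to call in 7; this pair is one of the pairs counted for the class.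

For a pair of the class that was not counted, take the difference at ωB97M-V/def2-TZVP to be its value at B3LYP-D3(BJ)/def2-SVP: within 0.9 kcal/mol of that value eight times out of ten; of the 197 ranked pairs the ranking survives in 190; one reaction energy alone shifts by 1.8 kcal/mol in the median, at least double the 0.5 kcal/mol of a difference; agreement between the two settings is counted; the accuracy of either level is a separate matter.

Carried over unchanged, this pair's difference would be off by 1.1 kcal/mol, outside the 0.9 kcal/mol allowed; at B3LYP-D3(BJ)/def2-SVP no lower member can be named, while at ωB97M-V/def2-TZVP the methoxy member lies lower.

How often such an estimate holds was counted on some computed cases of the class; for further cases it may hold less often.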